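`N#CC[N:3]=[N+:4]=[N-:9].CCOC(=O)[CH:6]=[C:2](C)C`

The ring to watch has five atoms: N3, N4 and N9 of the azide, and C2 and C6 of the alkene. Drawn out, the step is `N#CC[N:3]=[N+:4]=[N-:9].CCOC(=O)[CH:6]=[C:2](C)C>>CCOC(=O)[C@H:6]1[N:9]=[N:4][N:3](CC#N)[C:2]1(C)C`. The step drawn here, read from left to right, is a 1,3-dipolar cycloaddition of an azide to an alkene.

N3 is the azide nitrogen that carries the methylene group with the cyano group on it, N4 is the central nitrogen and N9 is the terminal one. C2 carries two methyl groups, and C6 carries one hydrogen and the ethyl ester group. Two new bonds close the ring, N3-C2 and N9-C6. In the drawn product C2-C6 drops to a single bond. N3-N4 drops to a single bond as well. N4-N9 carries a double bond on both sides of the arrow. C6 is drawn as a stereocentre in the product. The carbonyl group on C6 takes no part in the bond changes; at the transition state it is s-cis, its oxygen on the same side of its bond to C6 as the double bond C2-C6.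

Anyone planning this reaction needs three things from the calculation: where the transition state lies, how high the barrier is, and what N3-C2 and N9-C6 do relative to each other. For the energies, unless the sentence names something else, read every energy as electronic energy at B3LYP-D3(BJ)/def2-SVP in the gas phase and every barrier as measured from the complex of the two partners. For the bonds, the bond orders are of Wiberg's kind, in the IAO basis.

Watch N3 against C2 and N9 against C6. 1% of the way along the stretch of the path in which the bonds change, the electronic energy at B3LYP-D3(BJ)/def2-SVP in the gas phase lies 10.5 kcal/mol above the complex of the two partners; N3-C2 measures 2.50 Å (bond order 0.06), N9-C6 measures 2.65 Å (0.04).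

Where does the transition state lie? The transition state comes at 42% of the stretch of the path in which the bonds change. What do N3-C2 and N9-C6 measure there? 42% of the way along the stretch of the path in which the bonds change, the electronic energy at B3LYP-D3(BJ)/def2-SVP in the gas phase lies 19.0 kcal/mol above the complex of the two partners; N3-C2 measures 2.13 Å (bond order 0.32), N9-C6 measures 2.19 Å (0.34). Which of the two new bonds has come further there? At the transition state, N9-C6 and N3-C2 are about equally far along. Is this transition state early or late? Early or late is judged here by the bond orders: on average the two forming bonds have come 34% of their way at the transition state (early under 40%, late over 60%), which makes it early; the place on the way, in per cent of the stretch, is a second measure.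

The climb to this transition state comes out as a 19.0 kcal/mol barrier at B3LYP-D3(BJ)/def2-SVP in the gas phase, in electronic energy, above the complex of the two partners. Next to that comes a 23.3 kcal/mol barrier at ωB97M-V/def2-TZVP//B3LYP-D3(BJ)/def2-SVP in the gas phase, in electronic energy, above the complex of the two partners.

Stay with N3 and C2, and with N9 and C6. 49% of the way along the stretch of the path in which the bonds change, the electronic energy at B3LYP-D3(BJ)/def2-SVP in the gas phase lies 18.6 kcal/mol above the complex of the two partners; N3-C2 measures 2.07 Å (bond order 0.39), N9-C6 measures 2.11 Å (0.42). The path goes on beyond the point at 49% of that stretch: the energy there is still 35.5 kcal/mol above the minimum at the product end of the path. Across the path the calculation gives a -16.9 kcal/mol reaction energy at B3LYP-D3(BJ)/def2-SVP in the gas phase, in electronic energy, between the minima at the two ends of the path.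

How far along the stretch has each new bond made half of its change? N9-C6 has made half of its change by 54% of the stretch of the path in which the bonds change, and N3-C2 has made half of its change by 55% of that stretch. Do N3-C2 and N9-C6 change together or one after the other? Along the path N9-C6 and N3-C2 change together. The path runs in one stage.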